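Here is what the forecaster saw on the board: `Cl[B:3](Cl)[CH2:2]/[CH:9]=[CH:5]/c1ccco1>>Cl[B:3](Cl)[C@@H:5](c1ccco1)[CH:9]=[CH2:2]`. The forecaster reasoned that the empty orbital on boron would be what makes this step possible. As drawn, from left to right, this step is a 1,3-borotropic shift of an allylboron compound. Read the drawing with me. B3 carries two chlorines and sits on C2, the chain runs C2, C9, C5, and a furyl ring hangs on C5. B3-C2 breaks and B3-C5 forms in the same step, while C9-C5 drops to a single bond and C2-C9 rises to a double bond.

How would you picture that motion from the structures alone? The forecaster pictured the electron pair of the loosening bond to C2 flowing into the three carbons. Boron should then be captured at C5 by the pi density developing there. The forecaster pictured boron bridging C2 and C5 through two partial bonds at the transition state.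

And the barrier? The forecaster argued that the two chlorines would feed lone-pair density into the empty orbital and raise the barrier somewhat. The forecaster reasoned that the furyl ring would stabilise the partial charge at C5 and hold the barrier down. The forecaster judged that these two effects would set its height.

Where would the transition state fall along the path? The forecaster thought that the furyl ring would lose its conjugation with the double bond on the way to the terminal vinyl group. That loss should pull the transition state toward the product side. The forecaster concluded that it would be late. The forecaster expected boron to stand roughly between the end carbons and slightly closer to C5.

Now you can open the calculation. The path has a single stage. Begin with the bond that must break. The optimised reactant has B3-C2 measuring 1.57 Å at the reactant end of the path. The optimised saddle structure has B3-C2 measuring 1.92 Å at the transition state. The forecast of 2.30 Å for B3-C2 came out 0.38 Å too long.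

Next, the bond that must form. Here the transition state has B3-C5 measuring 1.75 Å. The forecast of 2.15 Å for B3-C5 came out 0.40 Å too long. Go on to the other end of the path, and the calculation arrives at B3-C5 measuring 1.58 Å at the product end of the path.

Lengths alone leave one question open, so let us turn to the electrons. The bond orders are of Wiberg's kind, in the IAO basis and the charges are IAO charges, at B3LYP-D3(BJ)/def2-SVP. The transition state carries a bond order of 0.63 for B3-C5 at the transition state and a bond order of 0.50 for B3-C2. Along the carbon chain, the same structure has a bond order of 1.36 for C2-C9 and a bond order of 1.15 for C9-C5.

How far along does that put each bond? B3-C5 stands at 67% of its change in bond order, and B3-C2 stands at 51% of its change in bond order. The two forming and breaking bonds have made 59% of their change in bond order on average. The blind forecast that the transition state would be late does not hold: the transition state is central.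

Which motion carries the molecule across the top? The saddle point has a single imaginary frequency of 368i cm-1. B3-C5 makes up 29% of the stretching of the two forming and breaking bonds in the imaginary mode, and B3-C2 makes up 71% of the stretching of the two forming and breaking bonds in the imaginary mode.

Now you are ready for the energies. What follows is enthalpy at ωB97M-V/def2-TZVP on geometries from B3LYP-D3(BJ)/def2-SVP in the gas phase wherever nothing else is named, with each barrier counted from the reactant at its lowest located minimum. Across the whole step, the calculation arrives at a 6.3 kcal/mol reaction energy in enthalpy between the separate, relaxed molecules of the two sides at ωB97M-V/def2-TZVP//B3LYP-D3(BJ)/def2-SVP in the gas phase.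

What does a continuum medium do to the climb? Going from the gas phase to the SMD (solvation model based on density) continuum model of acetonitrile at B3LYP-D3(BJ)/def2-SVP, in electronic energy, lowers the barrier, counted from the reactant at its lowest located minimum, by 2.1 kcal/mol. Going from the gas phase to the SMD (solvation model based on density) continuum model of toluene at B3LYP-D3(BJ)/def2-SVP, in electronic energy, moves the barrier, counted from the reactant at its lowest located minimum, by 0.7 kcal/mol, which counts as about the same.

And how high is the climb itself? On the geometries optimised at B3LYP-D3(BJ)/def2-SVP, the saddle point's and those of the minima on both sides, the barrier in enthalpy above the reactant at its lowest located minimum in the gas phase comes to 26.8 kcal/mol at B3LYP-D3(BJ)/def2-SVP, 28.4 kcal/mol at B3LYP/6-31G(d), 28.2 kcal/mol at B3LYP-D3(BJ)/def2-TZVP, 23.6 kcal/mol at ωB97X-D/def2-SVP and 22.8 kcal/mol at ωB97M-V/def2-TZVP. The blind forecast of 18.0 kcal/mol for the barrier in enthalpy above the reactant at its lowest located minimum at ωB97M-V/def2-TZVP//B3LYP-D3(BJ)/def2-SVP in the gas phase came out 4.8 kcal/mol too low.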